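A forecaster handed only the two structures would look first at the acetamido group on the double bond. The step as drawn is `CC[N:2]=[N+:3]=[N-:7].CC(=O)N[C:4](C)=[CH2:1]>>CC[N:2]1[N:3]=[N:7][C@:4](C)(NC(C)=O)[CH2:1]1`. As drawn, from left to right, this step is a 1,3-dipolar cycloaddition of an azide to an alkene. Partner A is `CC[N:2]=[N+:3]=[N-:7]`, which bears N2, N3 and N7, and partner B is `[CH2:1]=[C:4](C)NC(C)=O`, which bears C1 and C4. Reading the drawing, C1 is the methylene end of the double bond, and C4 carries a methyl group and the acetamido group. The ethyl group stands on N2, and N7 is the terminal nitrogen of the azide chain. Two bonds form, N2-C1 and N7-C4, and they close a ring of five atoms.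

The forecaster reasoned that the acetamido group would donate lone-pair density into the double bond. It expected C1 to be the nucleophilic end of the alkene and C4 to carry the partial positive charge. The terminal N7 should be the better acceptor, and N2 with its alkyl group should be less electrophilic. The forecaster argued that joining C1 to N2 and C4 to N7 would run against that natural polarity. The barrier should then lie somewhat above that of the electronically matched alternative, and the forecaster judged that the step would be relatively unpolarized. It guessed a figure for that barrier above the complex of the two partners.

The forecaster expected N2-C1 to be the shorter forming bond at the transition state, since C1 should be the more nucleophilic carbon and a plain methylene end. It expected the methyl and acetamido groups on C4 to stand in the way of the incoming N7, and it reasoned that N7-C4 would be noticeably longer. The forecaster assumed a strongly exothermic ring closure, and it concluded that the transition state should be central.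

The calculation now takes these questions in turn. For the energies, the setting, unless another is named: electronic energy, M06-2X/def2-TZVP//B3LYP-D3(BJ)/def2-SVP, the gas phase, with a barrier measured from the complex of the two partners. The ring closure carries a -22.3 kcal/mol reaction energy at M06-2X/def2-TZVP//B3LYP-D3(BJ)/def2-SVP in the gas phase, in electronic energy, between the minima at the two ends of the path. How high is the climb to the saddle point? Level after level on the same structures (the saddle point and the minima on both sides, from B3LYP-D3(BJ)/def2-SVP), the barrier in electronic energy above the complex of the two partners in the gas phase reads 23.5 kcal/mol at B3LYP-D3(BJ)/def2-SVP, 22.5 kcal/mol at B3LYP-D3(BJ)/6-31G(d), 25.5 kcal/mol at B3LYP-D3(BJ)/def2-TZVP, 25.9 kcal/mol at M06-2X/6-31G(d) and 29.3 kcal/mol at M06-2X/def2-TZVP. The blind forecast of 23.5 kcal/mol for the barrier in electronic energy above the complex of the two partners at M06-2X/def2-TZVP//B3LYP-D3(BJ)/def2-SVP in the gas phase was 5.8 kcal/mol too low.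

The geometry of the saddle point is next. The optimised structure has N2-C1 at 2.09 Å at the transition state. The forecast of 2.15 Å for N2-C1 was 0.06 Å too long, which counts as a hit. For the other forming bond it has N7-C4 at 2.22 Å. The forecast of 2.40 Å for N7-C4 was 0.18 Å too long. In the finished ring the calculation has N2-C1 at 1.46 Å at the product end of the path and N7-C4 at 1.50 Å.

The frontier orbitals of the separate partners offer a further view: the gap from the HOMO of partner B to the LUMO of partner A at B3LYP-D3(BJ)/def2-SVP, 5.4 eV, is smaller than the gap from the HOMO of partner A to the LUMO of partner B at B3LYP-D3(BJ)/def2-SVP, 6.9 eV. Charges are IAO charges and bond orders are Wiberg bond orders in the IAO basis, at B3LYP-D3(BJ)/def2-SVP. Across the pair, partner A has taken up 0.06 e of charge at the transition state, and partner B has given up 0.06 e of charge at the transition state. The forming bonds appear as N2-C1 with a bond order of 0.37 at the transition state and N7-C4 with a bond order of 0.31. The bonds inside the partners appear as N2-N3 with a bond order of 1.43, C1-C4 with a bond order of 1.47 and N3-N7 with a bond order of 2.07. How far have the forming bonds come? N2-C1 has made 38% of its change in bond order, and N7-C4 has made 33% of its change in bond order. On average the two forming bonds stand at 35% of their change in bond order, with a synchronicity of 0.93 at the transition state. N2-C1 and N7-C4 are about equally far along at the transition state. Along the path the bonds change in one stage. The blind forecast that the transition state would be central does not hold: the transition state is early.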